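Which bonds have to be made, and which have to change, in `COC(=O)[C:9](C#N)=[N+:4]=[N-:6].CC[C:7](C)=[S:2]>>CC[C@:7]1(C)[N:6]=[N:4][C@@:9](C#N)(C(=O)OC)[S:2]1`? C9-S2 and N6-C7 are the two new bonds. They close a ring of five atoms: C7, N6, N4, C9 and S2. No bond breaks outright. S2-C7 drops to a single bond, and C9-N4 drops to a single bond. N4-N6 is drawn double on both sides, so the drawing leaves its fate open. The step drawn here, read from left to right, is a 1,3-dipolar cycloaddition of a diazo compound to a thiocarbonyl group. Partner A is `COC(=O)[C:9](C#N)=[N+:4]=[N-:6]`, which bears N4, N6 and C9, and partner B is `CC[C:7](C)=[S:2]`, which bears S2 and C7.

Now the substituents. C9 carries an ester group and a cyano group as well as N4, and C7 carries a methyl group and an ethyl group as well as S2. Each of these two carbon atoms is a stereocentre in the product as drawn. What has to be known? Which orbital pair of the two partners lies closer in energy, what the new bonds look like at the saddle point, how high the climb is, and where the step ends.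

Take the orbitals. The gap from the HOMO of partner B to the LUMO of partner A at B3LYP-D3(BJ)/def2-SVP, 2.9 eV, is smaller than the gap from the HOMO of partner A to the LUMO of partner B at B3LYP-D3(BJ)/def2-SVP, 5.6 eV.

Next comes the geometry. The optimised saddle point has lengths of 2.45 Å for C9-S2 and 2.08 Å for N6-C7 at the transition state, and the other end of the path has C9-S2 measuring 1.84 Å at the product end of the path and N6-C7 measuring 1.47 Å. What kind of path is this? The structure has a single imaginary frequency of 357i cm-1, and the path has a single stage.

By bond order is meant the Wiberg bond order in the IAO basis, by charge the IAO charge, at B3LYP-D3(BJ)/def2-SVP. Can the two new bonds be compared directly at the saddle point? Here the bond order of N6-C7 at the transition state, 0.39, is larger than that of C9-S2, 0.33. Does that difference mean that one bond has come further? Measured against the product, C9-S2 has covered 35% of the way to its product bond order at the transition state, and N6-C7 has covered 39% of the way to its product bond order. N6-C7 and C9-S2 are about equally far along at the transition state. The two forming bonds have made 37% of their change in bond order on average at the transition state, and this is an early transition state. The bonds already in place need checking too: the same structure carries a C9-N4 bond order of 1.21 at the transition state, an S2-C7 bond order of 1.43 and an N4-N6 bond order of 2.26.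

Only now the energy. Barriers are counted from the complex of the two partners; unless something else is named they are given in electronic energy, in the gas phase, at ωB97M-V/def2-TZVP//B3LYP-D3(BJ)/def2-SVP. How high is the climb? The calculation arrives at a barrier of 19.7 kcal/mol in electronic energy above the complex of the two partners at ωB97M-V/def2-TZVP//B3LYP-D3(BJ)/def2-SVP in the gas phase. Where does the step end? It ends with a reaction energy of -17.2 kcal/mol in electronic energy between the minima at the two ends of the path at ωB97M-V/def2-TZVP//B3LYP-D3(BJ)/def2-SVP in the gas phase.

One question is still open: what does it cost to bend each partner into shape? The electronic distortion energy of partner B at B3LYP-D3(BJ)/def2-SVP in the gas phase, 7.1 kcal/mol, is smaller than that of partner A, 21.2 kcal/mol. What does the interaction between the distorted partners contribute? The 21.2 kcal/mol of electronic energy to distort partner A, the 7.1 kcal/mol of electronic energy to distort partner B and the electronic interaction energy of -20.5 kcal/mol between them add up to the barrier of 7.8 kcal/mol in electronic energy above the separated molecules at B3LYP-D3(BJ)/def2-SVP in the gas phase.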